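`C[S@:2](=O)[O:3][CH2:8][C:1](CC#N)=[CH2:9]`

Ring to keep in mind: five reacting atoms, S2, O3, C8, C1 and C9, in `C[S@:2](=O)[O:3][CH2:8][C:1](CC#N)=[CH2:9]>>C[S@@:2](=O)([CH2:9][C:1](CC#N)=[CH2:8])=[O:3]`. The step drawn here, read from left to right, is a [2,3] rearrangement of an allyl sulfinate to an allyl sulfone.

Reading the drawing: S2 holds a methyl group, a second oxygen and O3, and O3 links it to the methylene C8. C8 sits on C1, which also carries a methylene with the cyano group at its end, and C1 is double-bonded to the methylene C9. On the right, S2 is bonded to C9, and C8 is now the alkene end. So C9-S2 forms and C8-O3 breaks. C1-C8 rises to a double bond, C9-C1 drops to a single bond, and O3-S2 rises to a double bond. Sulfur ends up with two oxo oxygens. The bonds of the methyl group and the cyano arm stay as drawn.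

Open questions: how stretched are the two reacting bonds at the saddle point? Does the old bond go before the new one arrives, or do they move in step? What happens to the charges on O3 and S2? How high is the climb, and where does it end?

Lengths first: the transition state has 2.51 Å for C9-S2 and 2.08 Å for C8-O3 at the transition state. For comparison, the path starts with C8-O3 measuring 1.43 Å at the reactant end of the path and ends with C9-S2 measuring 1.84 Å at the product end of the path.

Now, how far has each bond travelled? Terms for these notes: the bond orders are of Wiberg's kind, in the IAO basis and the charges are IAO charges, at B3LYP-D3(BJ)/def2-SVP. C8-O3 has made 63% of its change in bond order at the transition state, while C9-S2 has made 32% of its change in bond order. Along the path C9-S2 lags behind C8-O3, with a synchronicity of 0.67 at the transition state. In the allyl part, the saddle point has C1-C8 with a bond order of 1.41 at the transition state alongside C9-C1 with a bond order of 1.47.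

Next, the charges on the two atoms of the sulfur-oxygen link. O3 holds -0.57 e on O3 at the reactant end of the path, then -0.76 e on O3 at the transition state. S2 shows 1.23 e on S2 at the reactant end of the path, then 1.44 e on S2 at the transition state.

Where does this point sit between the two ends? The saddle point is central, and the path has a single stage.

Energies last. Energies are given in electronic energy at M06-2X/def2-TZVP//B3LYP-D3(BJ)/def2-SVP in the gas phase and a barrier is counted from the reactant at its lowest located minimum, unless something else is named. The climb comes out as a barrier of 39.8 kcal/mol in electronic energy above the reactant at its lowest located minimum at M06-2X/def2-TZVP//B3LYP-D3(BJ)/def2-SVP in the gas phase. The step closes with a reaction energy that comes to -8.5 kcal/mol in electronic energy between the reactant and the product, each at its lowest located minimum at M06-2X/def2-TZVP//B3LYP-D3(BJ)/def2-SVP in the gas phase.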